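In `Fc1c(F)c(F)c([S@@:2]([CH2:6][CH:8]=[CH2:5])=[O:3])c(F)c1F>>Fc1c(F)c(F)c([S:2][O:3][CH2:5][CH:8]=[CH2:6])c(F)c1F`, sulfur S2 of the reactant carries three groups: the doubly bonded oxygen O3, a pentafluorophenyl ring, and an allyl group attached through its methylene carbon C6. Five fluorine atoms fill every ring position apart from the carbon bonded to S2, including the two positions next to that carbon.

The step drawn here, read from left to right, is a [2,3]-sigmatropic rearrangement of an allylic sulfoxide or selenoxide (the Mislow-Evans type).

What lies along the allyl group? C6 bears two hydrogens and is bonded to the methine carbon C8. C8 is joined by a double bond to C5, a terminal methylene carbon. In the reactant, C5 and O3 are unbonded, and the chain between them runs through C8, C6 and S2.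

Which bonds change? Two bonds are replaced: C5-O3 forms and C6-S2 breaks. Along the allyl carbons, C5-C8 drops to a single bond and C8-C6 rises to a double bond. S2-O3 drops to a single bond. At the saddle point, S2, O3, C5, C8 and C6 form a ring of five atoms.

What is new in the product? In `[CH2:6]=[CH:8][CH2:5][O:3][S:2]c1c(F)c(F)c(F)c(F)c1F`, O3 bridges sulfur and carbon, bearing S2 and C5. S2 bears the pentafluorophenyl ring and O3, and C6 is now the terminal methylene carbon of the double bond. The reactant's sulfur is drawn as a stereocentre; the product's sulfur, with two groups, is drawn as none.

The geometries come from B3LYP-D3(BJ)/def2-SVP; the barriers, electronic energies in the gas phase, count from the reactant at its lowest located minimum.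

This step's barrier reads 22.7 kcal/mol at M06-2X/def2-TZVP and 23.8 kcal/mol at ωB97M-V/def2-TZVP, a move by +1.1 kcal/mol.

The median move among 191 steps of its class computed alike is +0.3 kcal/mol; eight of ten moves range from -0.3 kcal/mol to +1.0 kcal/mol: this step lies over the upper end of that span.

At +0.3 kcal/mol the class's median move adds little, so the allowance matters most; the class's median added to the barrier at M06-2X/def2-TZVP estimates the barrier at ωB97M-V/def2-TZVP for a next step computed alike, 0.7 kcal/mol being the allowance: eight of ten or more of the steps counted came within the allowance.

With nothing added this step's barriers at M06-2X/def2-TZVP and at ωB97M-V/def2-TZVP lie 1.1 kcal/mol apart; after the median is added the sum, 23.0 kcal/mol, stands 0.8 kcal/mol away, outside the allowance.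

This step belongs to the 191 steps counted.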